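`[CH:5]#[N+:1][CH2-:9].C1CC[C:3](=[O:4])C1>>C1CC[C:3]2(C1)[CH:5]=[N:1][CH2:9][O:4]2`

`C[C:5]#[N+:1][CH2-:9].C1CC[C:3](=[O:4])C1>>C[C:5]1=[N:1][CH2:9][O:4][C:3]12CCCC2`

One class holds both reactions shown: taken from left to right as drawn, either one is a 1,3-dipolar cycloaddition of a nitrile ylide to a carbonyl group.

In the hydrogen member and the methyl member alike, the left-hand side holds cyclopentanone, with its carbonyl carbon C3 and carbonyl oxygen O4, and a nitrile ylide whose chain runs C5, N1, C9, with a positive formal charge on N1 and a negative one on the methylene carbon C9. The right-hand side of each is one uncharged molecule, in which a new five-membered ring of C3, C5, N1, C9 and O4 shares C3 with the carbocycle of the ketone, a spiro centre. Two bonds form in both reactions: C5-C3 forms between the terminal carbon of the ylide and the carbonyl carbon, and C9-O4 forms between its methylene end and the carbonyl oxygen. C3-O4 drops to a single bond, and the carbon-nitrogen triple bond of the ylide stands as a double bond in the ring. No pair of atoms bonded on the left-hand side is parted on the right-hand side. The one group that is changed is a hydrogen atom in the hydrogen member and a methyl group in the methyl member. On each side it stands directly on C5, an atom whose bonds change: at the end of the ylide on the left-hand side, and on the ring carbon bonded to C3 on the right-hand side.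

Only the medium changes; the reaction energies stay electronic and at B3LYP-D3(BJ)/def2-SVP; for both members the reaction energy is taken between the separate, relaxed molecules of the two sides, right-hand side less left-hand side; which member has the lower, that is the more negative, reaction energy is said only for differences above 1.0 kcal/mol; structures are not part of the comparison: reactants and products are the gas-phase ones in both media.

The reaction energies in the gas phase are -50.4 kcal/mol (the hydrogen member) and -52.0 kcal/mol (the methyl member): the methyl member is lower in reaction energy by 1.6 kcal/mol.

In a conductor-like polarizable continuum model of toluene, -48.8 kcal/mol is computed as the reaction energy of the hydrogen member, -50.7 kcal/mol as that of the methyl member, so that the methyl member lies 1.9 kcal/mol lower.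

The methyl member's reaction energy less the hydrogen member's equals the energy of an exchange on paper, in which the methyl member's reaction runs forwards and the hydrogen member's backwards.

As the medium changes, the hydrogen member's reaction energy shifts by +1.6 kcal/mol, the methyl member's by +1.3 kcal/mol; with its sign, the difference is -1.6 kcal/mol before and -1.9 kcal/mol after the change, 0.3 kcal/mol apart.

In this class, where 35 pairs of 33 reactions are counted, a reaction energy shifts by 1.2 kcal/mol in the median, a difference by 0.1 kcal/mol (sizes only); eight in ten differences change by 0.3 kcal/mol at most; 25 pairs can be ranked in the gas phase, and in the conductor-like model of toluene the ranking is unchanged in 23, reversed in none and lost, as too close, in 2; that count includes this pair.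

Given a further pair from this class, no correction is applied: the difference in the gas phase is taken over in the conductor-like model of toluene, and eight times out of ten that misses by 0.3 kcal/mol or less; the ranking is kept in 23 of 25 ranked pairs; the 0.1 kcal/mol of a difference compares with 1.2 kcal/mol for a reaction energy on its own: at least double; the counts compare one setting with the other and give no verdict on the continuum model.

This pair: a change of 0.3 kcal/mol in the difference, within the 0.3 kcal/mol that covers eight pairs in ten; the methyl member stays the lower member, in the gas phase and in the conductor-like model of toluene.

How often such an estimate holds was counted on some computed cases of the class; for further cases it may hold less often.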